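Which bonds change between which atoms when this cyclic nitrone meets the cyano ester, and how far does the barrier of the step depend on the kind of calculation?

The groups on the reacting atoms stand as drawn in `C1C[N+:4]([O-:1])=[CH:5]C1.COC(=O)[C:2]#[N:7]>>COC(=O)[C:2]1=[N:7][C@H:5]2CCC[N:4]2[O:1]1`. As drawn, from left to right, this step is a 1,3-dipolar cycloaddition of a nitrone to a nitrile.

In the nitrone, N4 is a ring nitrogen with a formal positive charge. It bears O1, which carries the formal negative charge, and it has a double bond to C5. C5 is a ring carbon with one hydrogen, and its other ring neighbour is a methylene group. N4 also has a methylene group as its other ring neighbour, and a third methylene group links these two, giving a five-membered ring of N4, C5 and three methylene groups. In the nitrile, C2 and N7 share a triple bond. C2 bears the ester group, a methoxycarbonyl unit, and N7 is the terminal atom.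

Two bonds form: C5-N7 joins the ring carbon of the nitrone to the nitrile nitrogen, and O1-C2 joins the nitrone oxygen to the nitrile carbon. C5-N4 drops to a single bond. N7-C2 drops to a double bond. O1-N4 is drawn single on both sides of the arrow, and the product is drawn without formal charges on N4 and O1. New in the product is a second five-membered ring, made of O1, C2, N7, C5 and N4, which shares C5-N4 with the original ring. C2 now bears O1, the ester group and a double bond to N7, and C5 is a stereocentre carrying hydrogen, N7, N4 and a ring methylene group.

Barriers from the separated molecules, in electronic energy, in the gas phase, on geometries optimised at B3LYP-D3(BJ)/def2-SVP. This step's barrier reads 4.0 kcal/mol at B3LYP-D3(BJ)/def2-SVP and 7.8 kcal/mol at B3LYP-D3(BJ)/def2-TZVP, a move by +3.8 kcal/mol. Over 49 steps of the class, computed alike, that change has a median of +4.9 kcal/mol; its middle eight tenths run from +4.1 kcal/mol to +5.5 kcal/mol: this step lies under the lower end of that span. The barrier at B3LYP-D3(BJ)/def2-SVP with the class's median added came within 0.8 kcal/mol of the barrier at B3LYP-D3(BJ)/def2-TZVP in eight of ten or more of these steps: allow for as much on a next step of the class. For this step the sum did not come within the allowance: 8.9 kcal/mol, 1.1 kcal/mol from its barrier at B3LYP-D3(BJ)/def2-TZVP; taken as it is, the barrier at B3LYP-D3(BJ)/def2-SVP misses that at B3LYP-D3(BJ)/def2-TZVP by 3.8 kcal/mol; this step is itself among the 49 steps counted.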